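`[CH2:4]=[S+:1][O-:5].C/[CH:3]=[CH:7]\c1cc(F)cc(F)c1`

Two bonds have to be made, C4-C7 and O5-C3, in the step `[CH2:4]=[S+:1][O-:5].C/[CH:3]=[CH:7]\c1cc(F)cc(F)c1>>C[C@@H:3]1[O:5][S:1][CH2:4][C@@H:7]1c1cc(F)cc(F)c1`. As drawn, no bond has to be broken. C4-S1 drops to a single bond, and C7-C3 drops to a single bond. C4 bonds to C7, the alkene carbon that bears the fluorinated ring, while O5 bonds to C3, the alkene carbon that bears the methyl group. S1 stays bonded to both C4 and O5, so a five-membered ring closes through C3, O5, S1, C4 and C7. The step drawn here, read from left to right, is a 1,3-dipolar cycloaddition of a sulfine (a thiocarbonyl oxide) to an alkene. At the saddle point the reacting atoms form a ring of five atoms, in the exo arrangement. The saddle point and the minima on both sides were optimised at B3LYP-D3(BJ)/def2-SVP, and each other level named below is a single point on those geometries. What does each of those levels do to the barrier, and by how much? How high is the barrier at each level, and what reaction energy belongs to each? In what follows, energies are given in electronic energy at B3LYP-D3(BJ)/def2-SVP in the gas phase, unless something else is named, and a barrier is counted from the separated molecules.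

Three of the single-point levels belong to one functional and differ in basis set, and they come first. Going from B3LYP-D3(BJ)/def2-SVP to M06-2X/6-31G(d)//B3LYP-D3(BJ)/def2-SVP, in electronic energy in the gas phase, raises the barrier, counted from the separated molecules, by 3.5 kcal/mol. Next in that family, going from B3LYP-D3(BJ)/def2-SVP to M06-2X/6-311+G(d,p)//B3LYP-D3(BJ)/def2-SVP, in electronic energy in the gas phase, raises the barrier, counted from the separated molecules, by 4.4 kcal/mol. For its third basis set, going from B3LYP-D3(BJ)/def2-SVP to M06-2X/def2-TZVP//B3LYP-D3(BJ)/def2-SVP, in electronic energy in the gas phase, raises the barrier, counted from the separated molecules, by 10.9 kcal/mol. Two other levels belong to a second functional, again with different basis sets. Of this pair, going from B3LYP-D3(BJ)/def2-SVP to ωB97X-D/def2-SVP//B3LYP-D3(BJ)/def2-SVP, in electronic energy in the gas phase, raises the barrier, counted from the separated molecules, by 5.2 kcal/mol. For the other member, going from B3LYP-D3(BJ)/def2-SVP to ωB97X-D/6-311+G(d,p)//B3LYP-D3(BJ)/def2-SVP, in electronic energy in the gas phase, raises the barrier, counted from the separated molecules, by 7.0 kcal/mol.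

The barriers themselves stand in the same order, after the geometry's own level, where the calculation has a barrier of 8.9 kcal/mol in electronic energy above the separated molecules at B3LYP-D3(BJ)/def2-SVP in the gas phase. The family of three opens with a barrier of 12.4 kcal/mol in electronic energy above the separated molecules at M06-2X/6-31G(d)//B3LYP-D3(BJ)/def2-SVP in the gas phase. Its second member has a barrier of 13.3 kcal/mol in electronic energy above the separated molecules at M06-2X/6-311+G(d,p)//B3LYP-D3(BJ)/def2-SVP in the gas phase. Its third member has a barrier of 19.8 kcal/mol in electronic energy above the separated molecules at M06-2X/def2-TZVP//B3LYP-D3(BJ)/def2-SVP in the gas phase. The remaining pair opens with a barrier of 14.1 kcal/mol in electronic energy above the separated molecules at ωB97X-D/def2-SVP//B3LYP-D3(BJ)/def2-SVP in the gas phase. Its other member has a barrier of 15.9 kcal/mol in electronic energy above the separated molecules at ωB97X-D/6-311+G(d,p)//B3LYP-D3(BJ)/def2-SVP in the gas phase.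

Now the reaction energies, with the levels again in that order. The geometry's own level yields a reaction energy in electronic energy between the separate, relaxed molecules of the two sides at B3LYP-D3(BJ)/def2-SVP in the gas phase that comes to -46.5 kcal/mol. The family of three opens with a reaction energy in electronic energy between the separate, relaxed molecules of the two sides at M06-2X/6-31G(d)//B3LYP-D3(BJ)/def2-SVP in the gas phase that comes to -55.0 kcal/mol. Its second member yields a reaction energy in electronic energy between the separate, relaxed molecules of the two sides at M06-2X/6-311+G(d,p)//B3LYP-D3(BJ)/def2-SVP in the gas phase that comes to -50.7 kcal/mol. Its third member yields a reaction energy in electronic energy between the separate, relaxed molecules of the two sides at M06-2X/def2-TZVP//B3LYP-D3(BJ)/def2-SVP in the gas phase that comes to -38.8 kcal/mol. The remaining pair opens with a reaction energy in electronic energy between the separate, relaxed molecules of the two sides at ωB97X-D/def2-SVP//B3LYP-D3(BJ)/def2-SVP in the gas phase that comes to -52.0 kcal/mol. Its other member yields a reaction energy in electronic energy between the separate, relaxed molecules of the two sides at ωB97X-D/6-311+G(d,p)//B3LYP-D3(BJ)/def2-SVP in the gas phase that comes to -46.0 kcal/mol.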